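How does this ketene react with this aldehyde, and how high is the barrier of the step?

Begin with the groups on the reacting atoms: in `C[CH:5]=[C:8]=O.CC(C)OC[CH:4]=[O:2]>>CC(C)OC[C@H:4]1[C@@H:5](C)[C:8](=O)[O:2]1`, a methyl group and a hydrogen sit on C5, while a hydrogen and a methylene group sit on C4, and that methylene carbon carries an isopropoxy group through its ether oxygen. The step drawn here, read from left to right, is a [2+2] cycloaddition of a ketene with a carbonyl compound to a beta-lactone.

Now go through each partner in turn. In the ketene, C5 is double-bonded to C8, and C8 is double-bonded to an oxygen of its own. C8 carries no hydrogen and no carbon group beyond C5. In the aldehyde, C4 is the carbonyl carbon and O2 is its oxygen, joined to it by a double bond. The ether oxygen is separated from C4 by the methylene carbon, and it is bonded to neither reacting atom.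

Two bonds form between the molecules. C5-C4 forms between the two carbons, and C8-O2 forms between the central carbon of the ketene and the aldehyde oxygen. In the same step, C5-C8 drops to a single bond and C4-O2 drops to a single bond. The oxygen on C8 stays double-bonded to it, and no bond of the methyl group or the isopropoxy group changes.

The product has a four-membered ring made of three carbons and one oxygen. In that ring, C8 is now a carbonyl carbon bonded to O2, and C4 and C5 are now saturated carbons, each drawn with a defined configuration.

Counted from the separated molecules; in this class two molecules meet at the saddle point; all at B3LYP-D3(BJ)/def2-SVP in the gas phase, the geometries and harmonic frequencies too. Added here is the change in zero-point energy, the energy that a molecule's vibrations keep even at absolute zero. The barrier goes from 18.1 kcal/mol in electronic energy to 20.0 kcal/mol with zero-point energy: by +1.9 kcal/mol. In the 380 reactions counted for this class the median correction is +1.6 kcal/mol, four in five from +1.2 kcal/mol to +1.9 kcal/mol. For a further reaction of the class: its electronic barrier plus 1.6 kcal/mol, margin 0.4 kcal/mol: enough in at least four of five counted reactions. Here: 18.1 kcal/mol plus 1.6 kcal/mol makes 19.7 kcal/mol, against 20.0 kcal/mol computed: 0.3 kcal/mol apart, inside the margin.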